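`N#C[C:3]1=[CH:1]CC[CH:9]=[CH:6]1.C[C:2]#[C:4]C#N`

On the board we have a six-membered ring with a cyano group on C3, and beside it a small open-chain partner with a methyl group on C2 and a cyano group on C4. C1 and C9 are the ring carbons bonded to the two methylene carbons, and C1 is also bonded to C3, the carbon that carries the cyano group. We write the step out with its labels: `N#C[C:3]1=[CH:1]CC[CH:9]=[CH:6]1.C[C:2]#[C:4]C#N>>C[C:2]1=[C:4](C#N)[C@H:1]2CC[C@@H:9]1[CH:6]=[C:3]2C#N`. As drawn, from left to right, this step is a Diels-Alder reaction with an alkyne as the dienophile.

Reading across the arrow, two bonds form, C1-C4 and C9-C2. C3-C6 rises to a double bond. C1-C3 drops to a single bond, and so does C6-C9. C4-C2 is drawn triple on the left and double on the right. At the saddle point the reacting atoms form a ring of six atoms. We have that saddle point and the minima on both sides from optimisation at B3LYP-D3(BJ)/def2-SVP, and every other level we discuss is a single point on those structures.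

That leaves us three questions for the board. What does going from the geometry's own level to each of the others do to the barrier? How high is the barrier at each level? And what reaction energy does each level give?

One convention for all that comes next: unless the sentence names something else, read every energy as electronic energy at B3LYP-D3(BJ)/def2-SVP in the gas phase and every barrier as measured from the separated molecules.

We take the shifts in this order: M06-2X/6-31G(d), then M06-2X/6-311+G(d,p), then ωB97M-V/def2-TZVP. For this saddle point, in electronic energy in the gas phase, the change from B3LYP-D3(BJ)/def2-SVP to M06-2X/6-31G(d)//B3LYP-D3(BJ)/def2-SVP raises the barrier, counted from the separated molecules, by 2.9 kcal/mol. With the second name on our list, in electronic energy in the gas phase, the change from B3LYP-D3(BJ)/def2-SVP to M06-2X/6-311+G(d,p)//B3LYP-D3(BJ)/def2-SVP raises the barrier, counted from the separated molecules, by 4.0 kcal/mol. And for the third name on the board, in electronic energy in the gas phase, the change from B3LYP-D3(BJ)/def2-SVP to ωB97M-V/def2-TZVP//B3LYP-D3(BJ)/def2-SVP raises the barrier, counted from the separated molecules, by 5.3 kcal/mol.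

Now the barriers themselves, in the same order, with the geometry's own level at the head of the column. The calculation assigns this step a barrier of 17.3 kcal/mol above the separated molecules, in electronic energy at B3LYP-D3(BJ)/def2-SVP in the gas phase. Next on the board goes a barrier of 20.2 kcal/mol above the separated molecules, in electronic energy at M06-2X/6-31G(d)//B3LYP-D3(BJ)/def2-SVP in the gas phase. Beneath it we write a barrier of 21.3 kcal/mol above the separated molecules, in electronic energy at M06-2X/6-311+G(d,p)//B3LYP-D3(BJ)/def2-SVP in the gas phase. The last entry in the column is a barrier of 22.6 kcal/mol above the separated molecules, in electronic energy at ωB97M-V/def2-TZVP//B3LYP-D3(BJ)/def2-SVP in the gas phase.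

What about the two ends of the path, the separated molecules on the left and `CC1=C(C#N)[C@H]2CC[C@@H]1C=C2C#N` on the right? We start a second column with a reaction energy that comes to -51.3 kcal/mol between the separate, relaxed molecules of the two sides, in electronic energy at B3LYP-D3(BJ)/def2-SVP in the gas phase. Under that entry comes a reaction energy that comes to -54.4 kcal/mol between the separate, relaxed molecules of the two sides, in electronic energy at M06-2X/6-31G(d)//B3LYP-D3(BJ)/def2-SVP in the gas phase. The next line holds a reaction energy that comes to -50.7 kcal/mol between the separate, relaxed molecules of the two sides, in electronic energy at M06-2X/6-311+G(d,p)//B3LYP-D3(BJ)/def2-SVP in the gas phase. The column closes with a reaction energy that comes to -53.0 kcal/mol between the separate, relaxed molecules of the two sides, in electronic energy at ωB97M-V/def2-TZVP//B3LYP-D3(BJ)/def2-SVP in the gas phase.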